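`CC/[CH:7]=[N+:1](/C)[CH2-:4].c1cc([C:3]#[CH:2])ccn1>>CC[C@H:7]1[N:1](C)[CH2:4][CH:2]=[C:3]1c1ccncc1`

`C/[N+:1]([CH2-:4])=[CH:7]/[C:5](C)=O.c1cc([C:3]#[CH:2])ccn1>>C[N:1]1[CH2:4][CH:2]=[C:3](c2ccncc2)[C@@H:7]1[C:5](C)=O`

One class holds both reactions shown: taken from left to right as drawn, either one is a 1,3-dipolar cycloaddition of an azomethine ylide to an alkyne.

The single change between the two structures is the group on C7: the ethyl member has an ethyl group there, and the acetyl member has an acetyl group, bound to C7 through its carbonyl carbon C5. On the left-hand side of each reaction stand two molecules. One is the azomethine ylide, an open chain of C7, N1 and C4, in which N1 carries a methyl group and a formal positive charge, C4 is a methylene end with a formal negative charge, and C7-N1 is a double bond. The other is an alkyne, with C3 bonded to a pyridine ring at the ring carbon opposite the nitrogen, and C2 a terminal carbon with one hydrogen. On the right-hand side of each reaction stands one uncharged molecule with a five-membered ring of N1, C4, C2, C3 and C7. That molecule has two bonds that the left-hand side lacks, C7-C3 and C4-C2, and no bond between two atoms of the left-hand side is gone entirely. C7-N1 is drawn single on the right-hand side, and C3-C2, a triple bond on the left-hand side, is drawn double. In both members the changed group sits directly on C7, an atom whose bonds change: on the left-hand side C7 is the end of the ylide chain, and on the right-hand side it is the ring carbon between N1 and C3.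

A difference of 1.0 kcal/mol or less is too close to call; above that, the lower reaction energy is the more negative or less positive one; the structures of reactants and products were optimised once, in the gas phase, and both media use them; one definition serves both members: right-hand side less left-hand side, taken between the separate, relaxed molecules of the two sides; the reaction energies compared are electronic ones, from the single level B3LYP-D3(BJ)/def2-SVP.

The ethyl member's reaction energy in the gas phase amounts to -86.4 kcal/mol, the acetyl member's to -70.2 kcal/mol, so that the ethyl member lies 16.2 kcal/mol lower.

The reaction energies in a conductor-like polarizable continuum model of acetonitrile are -83.8 kcal/mol (the ethyl member) and -64.8 kcal/mol (the acetyl member): a difference of 19.0 kcal/mol, and the ethyl member lies lower.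

The difference, the acetyl member's reaction energy less the ethyl member's, is itself a reaction energy: that of a formal exchange, the acetyl member's reaction run forwards and the ethyl member's run backwards.

Putting the conductor-like model of acetonitrile in place of the gas phase shifts the ethyl member's reaction energy by +2.6 kcal/mol and the acetyl member's by +5.4 kcal/mol; the difference was +16.2 kcal/mol and becomes +19.0 kcal/mol: a change of 2.8 kcal/mol.

Within the class (545 counted pairs from 374 reactions), one reaction energy shifts by 4.2 kcal/mol and a pair's difference by 0.8 kcal/mol (median sizes); in eight pairs out of ten the difference changes by 1.5 kcal/mol at most; a lower member is named in the gas phase in 468 pairs; in the conductor-like model of acetonitrile that member stays lower in 444, gives way in none, and the call is too close in 24; this pair was itself counted.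

If a further pair from the class is to be judged, no correction is applied: the difference in the gas phase is taken over in the conductor-like model of acetonitrile, and eight times out of ten that misses by 1.5 kcal/mol or less; of the 468 ranked pairs the ranking survives in 444; one reaction energy alone shifts by 4.2 kcal/mol in the median, at least double the 0.8 kcal/mol of a difference; agreement between the two settings is counted; the accuracy of the continuum model is a separate matter.

Carried over unchanged, this pair's difference would be off by 2.8 kcal/mol, outside the 1.5 kcal/mol allowed; the ranking is the same both times: the ethyl member lies lower in the gas phase and in the conductor-like model of acetonitrile.

How often such an estimate holds was counted on some computed cases of the class; for further cases it may hold less often.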